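Here is the step I am looking at: `C[c:2]1[cH:4][cH:8]c(=O)o[cH:9]1.c1ccc([C:6]#[CH:1])nc1>>C[C:2]1=[CH:4][C@H:8]2C(=O)O[C@@H:9]1[C:6](c1ccccn1)=[CH:1]2`. How far does its barrier differ from one level of theory to another?

Two bonds have to be made, C8-C1 and C9-C6, and no bond between atoms of the reactants has to go entirely. On the pyrone, C8 stands next to the carbonyl carbon and C9 next to the ring oxygen. On the alkyne, C1 carries the hydrogen and C6 carries the pyridine ring. Inside the pyrone ring, C8-C4 drops to a single bond, C2-C9 drops to a single bond, and C4-C2 rises to a double bond. The triple bond C1-C6 becomes a double bond. In the product, C8, C1, C6, C9, C2 and C4 make up a six-membered ring, and the carbonyl carbon and the ring oxygen remain as a bridge between C8 and C9.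

As drawn, from left to right, this step is a Diels-Alder reaction of a 2-pyrone with an alkyne.

The saddle point of this step and the minima on both sides were optimised at B3LYP-D3(BJ)/def2-SVP, and that level is the home of the geometries. B3LYP/6-31G(d) and PBE0-D3(BJ)/def2-TZVP enter as single points on those same geometries. Your question therefore splits into parts. What does B3LYP/6-31G(d) do to the barrier, set against the level of the geometries? What does PBE0-D3(BJ)/def2-TZVP do to it? And what are the barriers themselves?

Before any energy, a word on how they are counted: unless something else is named, an energy here is an electronic energy at B3LYP-D3(BJ)/def2-SVP in the gas phase, and a barrier is counted from the separated molecules. Start with the first of the single-point levels: set against B3LYP-D3(BJ)/def2-SVP, B3LYP/6-31G(d)//B3LYP-D3(BJ)/def2-SVP raises the barrier, counted from the separated molecules, by 9.5 kcal/mol, both in electronic energy in the gas phase. The remaining level comes next: set against B3LYP-D3(BJ)/def2-SVP, PBE0-D3(BJ)/def2-TZVP//B3LYP-D3(BJ)/def2-SVP moves the barrier, counted from the separated molecules, by 0.8 kcal/mol, which counts as about the same, both in electronic energy in the gas phase.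

With the shifts told, we can turn to the barriers themselves, level by level, in the same order. With the saddle point and the minima on both sides kept as optimised at B3LYP-D3(BJ)/def2-SVP, the barrier in electronic energy above the separated molecules in the gas phase comes to 14.7 kcal/mol at B3LYP-D3(BJ)/def2-SVP, 24.2 kcal/mol at B3LYP/6-31G(d) and 15.5 kcal/mol at PBE0-D3(BJ)/def2-TZVP.

The two sides of the drawn reaction can be set against each other in the same way. Starting again at the home of the geometries, the calculation has a reaction energy of -43.6 kcal/mol in electronic energy between the separate, relaxed molecules of the two sides at B3LYP-D3(BJ)/def2-SVP in the gas phase. Next in line stands a reaction energy of -34.9 kcal/mol in electronic energy between the separate, relaxed molecules of the two sides at B3LYP/6-31G(d)//B3LYP-D3(BJ)/def2-SVP in the gas phase. The third entry is a reaction energy of -48.2 kcal/mol in electronic energy between the separate, relaxed molecules of the two sides at PBE0-D3(BJ)/def2-TZVP//B3LYP-D3(BJ)/def2-SVP in the gas phase.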